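`O=Cc1cccc([C:7]#[N+:2][S-:3])c1.CO[CH:8]=[CH2:5]>>CO[C@H:8]1[C:7](c2cccc(C=O)c2)=[N:2][S:3][CH2:5]1`

`Cc1cccc([C:7]#[N+:2][S-:3])c1.CO[CH:8]=[CH2:5]>>CO[C@H:8]1[C:7](c2cccc(C)c2)=[N:2][S:3][CH2:5]1`

One class holds both reactions shown: taken from left to right as drawn, either one is a 1,3-dipolar cycloaddition of a nitrile sulfide to an alkene.

In the formyl member and the methyl member alike, the left-hand side holds the same alkene, methoxyethene, `[CH2:5]=[CH:8]OC`, whose double bond joins C8, the carbon carrying the methoxy group, to C5, a methylene end. Its partner on that side is an aryl nitrile sulfide: `O=Cc1cccc([C:7]#[N+:2][S-:3])c1` in the formyl member and `Cc1cccc([C:7]#[N+:2][S-:3])c1` in the methyl member. In each, a benzene ring carries the chain of C7, N2 and S3 through C7, with a positive formal charge on N2 and a negative one on S3.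

The right-hand side is one molecule: `CO[C@@H:8]1[CH2:5][S:3][N:2]=[C:7]1c1cccc(C=O)c1` in the formyl member and `CO[C@@H:8]1[CH2:5][S:3][N:2]=[C:7]1c1cccc(C)c1` in the methyl member. It holds a five-membered ring that the left-hand side lacks. Around that ring run C8, C7, N2, S3 and C5. C7-C8 forms, and S3-C5 forms. No bond present on the left-hand side is gone from the right-hand side. C8-C5 drops to a single bond, C7-N2 is triple on the left-hand side and double on the right-hand side, and the formal charges on N2 and S3 are absent from the product.

The one group changed is the substituent on the benzene ring: a formyl group in the formyl member, a methyl group in the methyl member. On each side it stands meta to the ring carbon bonded to C7, two ring bonds from that carbon. It lies on none of the atoms whose bonds change and next to none of them, but further off.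

The reaction energies compared are electronic ones, for the gas phase; lower means further towards the negative; at 1.0 kcal/mol or less apart, two reaction energies are too close to call; the structures of reactants and products were optimised once, at B3LYP-D3(BJ)/def2-SVP, and both levels use them; both reaction energies are defined alike: the difference between the separate, relaxed molecules of the two sides, with the left-hand side subtracted.

At B3LYP-D3(BJ)/def2-SVP the reaction energy of the formyl member is -41.1 kcal/mol and that of the methyl member -39.2 kcal/mol: a difference of 1.9 kcal/mol, and the formyl member lies lower.

Taken at B3LYP-D3(BJ)/def2-TZVP, the reaction energy is -37.7 kcal/mol in the formyl member's case and -35.6 kcal/mol in the methyl member's; the difference comes to 2.1 kcal/mol, and the lower value belongs to the formyl member.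

The difference, the methyl member's reaction energy less the formyl member's, is itself a reaction energy: that of a formal exchange, the methyl member's reaction run forwards and the formyl member's run backwards.

As the level changes, the formyl member's reaction energy shifts by +3.4 kcal/mol, the methyl member's by +3.6 kcal/mol; with its sign, the difference is +1.9 kcal/mol before and +2.1 kcal/mol after the change, 0.2 kcal/mol apart.

In this class, where 1,143 pairs of 638 reactions are counted, a pair's difference changes by a median of 0.5 kcal/mol, against 3.6 kcal/mol for a reaction energy alone, both as sizes; in eight pairs out of ten the change is 1.1 kcal/mol or less; of 887 pairs with a lower member at B3LYP-D3(BJ)/def2-SVP, that member is still the lower at B3LYP-D3(BJ)/def2-TZVP in 827, the other one in none, and the call is too close in 60; this pair is one of the pairs counted for the class.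

Looking ahead to the next pair of this class, estimate the difference at B3LYP-D3(BJ)/def2-TZVP by the one at B3LYP-D3(BJ)/def2-SVP; eight times out of ten the two lie within 1.1 kcal/mol; the lower member stays the lower in 827 of 887 pairs that can be ranked; one reaction energy alone shifts by 3.6 kcal/mol in the median, at least double the 0.5 kcal/mol of a difference; the accuracy of either level is not what these counts test.

Carried over unchanged, this pair's difference would be off by 0.2 kcal/mol, within the 1.1 kcal/mol allowed; the formyl member stays the lower member, at B3LYP-D3(BJ)/def2-SVP and at B3LYP-D3(BJ)/def2-TZVP.

How often such an estimate holds was counted on some computed cases of the class; for further cases it may hold less often.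

B3LYP-D3(BJ)/def2-TZVP puts the reaction energies too high: on the same geometries ωB97M-V/def2-TZVP gives -49.0 kcal/mol for the formyl member and -46.8 kcal/mol for the methyl member.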